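`[Cl:3][C:5][Cl:8].CCC[C:6]#[C:1]C(F)(F)F`

C5 carries two chlorine atoms and no other group. C6 carries a propyl group. C1 carries a trifluoromethyl group. C6 and C1 are joined by a triple bond, so the alkyne has a different group on each end. That settles who is who. I write the step down: `[Cl:3][C:5][Cl:8].CCC[C:6]#[C:1]C(F)(F)F>>CCC[C:6]1=[C:1](C(F)(F)F)[C@@:5]1([Cl:3])[Cl:8]`. The step drawn here, read from left to right, is an addition of a singlet carbene to an alkyne (a cyclopropene forms).

Two bonds must form, C5-C6 and C5-C1. The drawn product holds a ring of three carbon atoms. The drawing shows a double bond between C6 and C1. Both chlorine atoms stay on C5 in the drawing.

What should happen? I set down what the forecaster thought from these structures alone. The forecaster reasoned that the carbene would be electrophilic. It reasoned that the alkyne pi bond would donate into the empty orbital on C5. It reasoned, probably mistakenly, that this donation should be strongest at C6, when C1 is likely the more electron-rich end. The forecaster thought the trifluoromethyl group would polarize the pi bond away from C1, which is probably backwards, as the usual polarization is toward the carbon that carries that group. It concluded that C5-C6 would change before C5-C1. The forecaster pictured one stage, with both bonds forming in a single motion. The forecaster argued that the trifluoromethyl group would deactivate the alkyne and raise the barrier somewhat. It reasoned that an alkyne would be a poorer partner than an alkene. The forecaster expected an early transition state from a reactive carbene and an energy-releasing step.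

Now I turn to the calculation. Unless something else is named, an energy here is an electronic energy at B3LYP-D3(BJ)/def2-SVP in the gas phase, and a barrier is counted from the complex of the two partners. The charges are IAO charges and the bond orders are of Wiberg's kind, in the IAO basis.

I walk the path from the reactant end. I begin with C5 and its two partners, C6 and C1. At 25% of the stretch of the path in which the bonds change the electronic energy at B3LYP-D3(BJ)/def2-SVP in the gas phase is 3.9 kcal/mol above the complex of the two partners, with C5-C6 at 2.19 Å (bond order 0.25), C5-C1 at 2.63 Å (0.21).

Where does the transition state lie? The transition state comes at 28% of the stretch of the path in which the bonds change. The blind forecast that the transition state would be early holds: judged by how far the bond changes have come at the transition state, 26% on average (under 40% early, over 60% late), the transition state is early; the per cent of the stretch says where it lies on the way, which is another measure.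

How high is that saddle point? The calculation gives a barrier of 8.0 kcal/mol in electronic energy above the complex of the two partners at ωB97M-V/def2-TZVP//B3LYP-D3(BJ)/def2-SVP in the gas phase. Beside it stands a barrier of 4.0 kcal/mol in electronic energy above the complex of the two partners at B3LYP-D3(BJ)/def2-SVP in the gas phase. The blind forecast of 9.0 kcal/mol for the barrier in electronic energy above the complex of the two partners at B3LYP-D3(BJ)/def2-SVP in the gas phase was 5.0 kcal/mol too high.

As to the shape of the path, the blind forecast that the path would run in one stage holds: the path has a single stage. For the sequence at C5, the forecast that C5-C6 would change before C5-C1 along the path has the numbers leaning its way: they put C5-C6 ahead, though not by enough on every measure for a firm call.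

I walk on toward the product end. The atoms to read next are again C5, C6 and C1. At 100% of the stretch of the path in which the bonds change the electronic energy at B3LYP-D3(BJ)/def2-SVP in the gas phase is 47.1 kcal/mol below the complex of the two partners, with C5-C6 at 1.44 Å (bond order 1.01), C5-C1 at 1.64 Å (0.88). At 100% of that stretch the path is not yet at its end: the energy there lies 19.4 kcal/mol above the minimum at the product end of the path. For the step I write down a reaction energy of -66.5 kcal/mol in electronic energy between the minima at the two ends of the path at B3LYP-D3(BJ)/def2-SVP in the gas phase.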